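`CO[C:1]([CH:5]=[CH2:2])=[CH2:7].COC(=O)[C:8](Cl)=[CH2:6]`

Two bonds have to be made: C2-C8 forms and C7-C6 forms. No bond of the drawn structures is broken outright; the change elsewhere is one of bond order. In the diene `CO[C:1]([CH:5]=[CH2:2])=[CH2:7]`, C2-C5 drops to a single bond and C1-C7 drops to a single bond, while C5-C1 between them rises to a double bond. In the second reactant `COC(=O)[C:8](Cl)=[CH2:6]`, C8-C6 drops to a single bond. C1 bears the methoxy group. C8 bears both the chlorine atom and the methyl ester group, and C6 is an unsubstituted methylene end. C2 and C7 are the two methylene ends of the diene, so joining C2 to C8 and C7 to C6 closes a carbocycle, the product `COC(=O)[C@@:8]1(Cl)[CH2:2][CH:5]=[C:1](OC)[CH2:7][CH2:6]1`, in which C8 has become a stereocentre with four different neighbours. At the saddle point the reacting atoms form a ring of six atoms, with the diene s-cis and the approach endo. This saddle point and the minima on both sides of it were optimised at B3LYP-D3(BJ)/def2-SVP in the gas phase; all other levels enter as single points on those structures. How high is the barrier, what does the ring closure give back, and by how much does each number differ between these levels? As a convention, what follows is electronic energy at B3LYP-D3(BJ)/def2-SVP in the gas phase wherever nothing else is named, with each barrier counted from the separated molecules. For the geometry's own level the calculation finds a 6.8 kcal/mol barrier in electronic energy above the separated molecules at B3LYP-D3(BJ)/def2-SVP in the gas phase. The product side is described by a reaction energy in electronic energy between the separate, relaxed molecules of the two sides at B3LYP-D3(BJ)/def2-SVP in the gas phase that comes to -49.9 kcal/mol. The next level keeps the basis set of the optimisation and has another functional, and the single points yield an 11.6 kcal/mol barrier in electronic energy above the separated molecules at ωB97X-D/def2-SVP//B3LYP-D3(BJ)/def2-SVP in the gas phase. Set against the geometry's own level, in electronic energy in the gas phase, the change from B3LYP-D3(BJ)/def2-SVP to ωB97X-D/def2-SVP//B3LYP-D3(BJ)/def2-SVP raises the barrier, counted from the separated molecules, by 4.8 kcal/mol. Here the two sides are separated by a reaction energy in electronic energy between the separate, relaxed molecules of the two sides at ωB97X-D/def2-SVP//B3LYP-D3(BJ)/def2-SVP in the gas phase that comes to -56.5 kcal/mol. Two levels remain, which share one functional and have different basis sets. With the Pople-type basis set the same structures show a 12.9 kcal/mol barrier in electronic energy above the separated molecules at M06-2X/6-311+G(d,p)//B3LYP-D3(BJ)/def2-SVP in the gas phase. As for the shift, in electronic energy in the gas phase, the change from B3LYP-D3(BJ)/def2-SVP to M06-2X/6-311+G(d,p)//B3LYP-D3(BJ)/def2-SVP raises the barrier, counted from the separated molecules, by 6.0 kcal/mol. The ring closure then comes with a reaction energy in electronic energy between the separate, relaxed molecules of the two sides at M06-2X/6-311+G(d,p)//B3LYP-D3(BJ)/def2-SVP in the gas phase that comes to -51.0 kcal/mol. With the triple-zeta basis set the computed result is a 14.9 kcal/mol barrier in electronic energy above the separated molecules at M06-2X/def2-TZVP//B3LYP-D3(BJ)/def2-SVP in the gas phase. For this last pair of levels, in electronic energy in the gas phase, the change from B3LYP-D3(BJ)/def2-SVP to M06-2X/def2-TZVP//B3LYP-D3(BJ)/def2-SVP raises the barrier, counted from the separated molecules, by 8.1 kcal/mol. The corresponding single points on the minima lead to a reaction energy in electronic energy between the separate, relaxed molecules of the two sides at M06-2X/def2-TZVP//B3LYP-D3(BJ)/def2-SVP in the gas phase that comes to -47.8 kcal/mol.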